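`[Pd:2](<-[P:5](C(C)(C)C)(C(C)(C)C)C(C)(C)C)([C@@H:3](C(OC)=O)[CH2:1]c1cccc(c1F)Cc1cc2c(c(c[nH]c2cc1)C(O)=O)=O)[Cl:4]`

The organic partner is an alkyl chain bound to Pd2 through C3, and C3 also carries a methyl ester. Its neighbour C1 carries H1 and a benzene ring; on that ring a fluorine atom stands between the attachment to C1 and a methylene link. The link leads to a quinolone ring system, whose nitrogen ring holds a ketone, a carboxylic acid and a hydrogen on nitrogen. The step is drawn here.

`[Pd:2](<-[P:5](C(C)(C)C)(C(C)(C)C)C(C)(C)C)([C@@H:3](C(OC)=O)[CH2:1]c1cccc(c1F)Cc1cc2c(c(c[nH]c2cc1)C(O)=O)=O)[Cl:4]>>[PdH:2]<-1(<-[P:5](C(C)(C)C)(C(C)(C)C)C(C)(C)C)([Cl:4])<-[CH:3](=[CH:1]1c1c(c(ccc1)Cc1ccc2[nH]cc(C(=O)O)c(c2c1)=O)F)C(OC)=O`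

The drawing shows a beta-hydride elimination at palladium. In the starting complex Pd2 bears tri-tert-butylphosphine and chloride. The neural network potential OrbMol v2 yielded both geometries and energies. At the start H1 and C1 are held by Pd2 in an agostic contact that is not drawn. By the drawing, Pd2-H1 forms, and C1-H1 breaks; C1 joins Pd2 as part of the bound alkene. On Pd2, C3 lies opposite P5 at the start and the former H1 opposite Cl4 at the end; forms with the ligands rearranged were left out. At the end the two groups on the bound alkene stand on opposite sides of the double bond. This is one step of the cycle, from a complex taken as already formed.

The forecaster saw the drawing, the kind of step and a note on the starting form, and no number. It reasoned that the palladium alkyl was already T-shaped, with its open site filled by the contact from C1-H1, so that no ligand had to leave and much of the cost of approach had been paid, leaving a small barrier, mostly the price of moving H1 onto Pd2 while C1 and C3 took on double-bond character. Chloride, a weak partner opposite the incoming hydrogen, seemed likely to stabilise the growing hydride, and the very bulky phosphine looked set to push the alkyl toward a side-on geometry, which helped a little. Against this it weighed the ester on C3, which made the start an enolate-like carbon with a fairly strong bond to the metal, while the aryl group on C1, with its fluorine, made the hydrogen slightly more acidic and offset part of the loss through conjugation with the new alkene. An electron-poor alkene held only moderately by a hydride-bearing palladium, opposite the strongly donating phosphine, led it to place the end modestly uphill of the agostic minimum. A mildly endothermic step then pointed to a late saddle near the hydride complex, with Pd2-H1 almost fully formed, only slightly longer than a normal hydride bond, and C1-H1 substantially broken.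

The calculation followed the step from the starting form, through the top of the barrier, to the final form. OrbMol v2 aims to copy ωB97M-V/def2-TZVPD, and a small network trained at this level on like steps corrected its electronic energies. Zero-point energy is missing from the electronic energies, and a hydrogen moves in this step. Gas-phase electronic energy is meant, measured from the first minimum. The step crosses a 5.1 kcal/mol barrier. The path was traced from a single initial conformer. The guess of 6.0 kcal/mol for the barrier came out 0.9 kcal/mol too high. The step ends 1.4 kcal/mol below its start. For end minus start the guess was 3.5 kcal/mol, 4.9 kcal/mol too high.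

The geometry runs along the same path. Pd2-C1 is 2.32 Å in the starting form and 2.26 Å at the top of the barrier. Pd2-C3 runs from 2.03 Å through 2.15 Å at the top of the barrier to 2.29 Å. At the top of the barrier C3-C1 measures 1.40 Å; it is 1.49 Å in the starting form and 1.36 Å in the final form. Pd2-P5 runs from 2.41 Å through 2.35 Å at the top of the barrier to 2.30 Å. Pd2-Cl4 reads 2.41 Å at the top of the barrier, against 2.34 Å in the starting form and 2.43 Å in the final form. At the top of the barrier the angle P5-Pd2-H1 is 82°, in the final form 76°. C1-H1 goes from 1.19 Å in the starting form to 1.69 Å at the top of the barrier. For C1-H1 at the transition state the forecast stood at 1.45 Å, 0.24 Å too short. Pd2-H1 goes from 1.53 Å at the top of the barrier to 1.50 Å in the final form. On Pd2-H1 at the transition state the forecaster named 1.60 Å, which is 0.07 Å too long.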